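How high is the barrier of this step, and how long are the changing bonds at its transition state?

Begin with what the forecaster could see: the structures, the bonds that change, the level, the medium and the question asked. It could see no number of the calculation, neither an energy nor a length. The reaction as drawn is this: `c1cc(cc2cccnc12)Nc1cc(nc(n1)S[C@H]([C@@:2](OCC(F)(F)F)([O-:10])[NH2+:3]CCC)CCCC)Cl.[c:4]1(=[O:6])cccc[nH:7]1>>[C@@:2]([OH:10])([C@H](CCCC)Sc1nc(Cl)cc(Nc2ccc3c(c2)cccn3)n1)(OCC(F)(F)F)[NH:3]CCC.[OH:6][c:4]1[n:7]cccc1`

Let us read the left side slowly. The substrate has a tetrahedral carbon, C2, bearing O10 with a negative formal charge, N3 with a positive formal charge, and the oxygen of the trifluoroethoxy group. N3 bears H3, one further hydrogen and a propyl chain. The pyridone bears H7 on N7, and O6 is doubly bonded to C4. On the right side the former H7 stands on O10 and the former H3 stands on O6. So two bonds form, O10-H7 and H3-O6, and two break, N3-H3 and N7-H7. The change drawn is a proton relay by way of 2-pyridone that turns a zwitterionic tetrahedral adduct into the neutral form.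

What would someone with only this in hand expect? The forecaster reasoned that a charge-separated adduct should be poorly stabilised. It reasoned that neutralising the adduct should therefore be strongly exergonic. The forecaster thought O10 should be very basic and N3 a strong acid toward O6. It expected both protons to be driven downhill. It thought zero-point and thermal corrections should shrink the electronic barrier further. The forecaster judged O10 the most powerful driver of the relay. It expected H7 to stand near the midpoint between N7 and O10 at the transition state, somewhat closer to N7. It expected the bond to N7 to be stretched beyond its normal length.

Now to what the calculation gives. Behind coordinates and energies stands a neural network potential, OrbMol v2. The scale is gas-phase free energy (298 K, 1 atm, low modes after Grimme), from the starting minimum, unless noted; at the start of the path the molecules form one complex.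

For the step itself the computation returns a barrier that comes to 1.8 kcal/mol. The blind guess of 2.5 kcal/mol for the barrier proved 0.7 kcal/mol too high. Next comes a -1.7 kcal/mol reaction energy from start to end of the path, with the products still together as one complex. The path began from one initial conformer.

Now the geometry. Take H3. The reactant has N3-H3 of length 1.05 Å at the reactant end of the path. At the saddle point the optimised structure shows N3-H3 measuring 1.11 Å at the saddle point and an H3-O6 distance of 1.48 Å in the transition structure. The product has H3-O6 of length 1.00 Å at the path's end.

How far has each bond changed at the transition state? GFN2-xTB gave the Wiberg bond orders. The transition state carries N3-H3 with a bond order of 0.68 in the transition structure and H3-O6 with a bond order of 0.20. For the two bonds to H7, the same picture has N7-H7 with a bond order of 0.38 and O10-H7 with a bond order of 0.49. Two carbon-oxygen bonds round out that picture, with C2-O10 with a bond order of 1.16 and O6-C4 with a bond order of 1.37.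

Now the lengths around H7. Its bond to N7 shows up in the reactant as an N7-H7 distance of 1.05 Å in the path's first minimum. The saddle point has N7-H7 measuring 1.34 Å at the transition state. The forecast of 1.20 Å for N7-H7 turned out 0.14 Å too short.

H7 forms a new bond to O10. The product has O10-H7 of length 0.99 Å at the path's product end, and the saddle point has an O10-H7 distance of 1.16 Å at the saddle. The guess of 1.31 Å for O10-H7 was 0.15 Å too long. The potential stands in for ωB97M-V with def2-TZVPD. A shift fitted to DFT on steps of this kind lowered the energy of the saddle point by three tenths of a kcal/mol.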